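By what path does the exchange `[H]/N=[CH:3]\[N:4](C)O.C[O:2][CH3:6]>>[H]/N=[CH:3]\[O:2]C.C[N:4](O)[CH3:6]` run, where does its transition state lie, and how high is its barrier?

C3 carries one hydrogen, a double bond to the imine nitrogen and a single bond to N4. N4 bears a methyl group and a hydroxyl group beside C3. O2 in the ether sits between two methyl groups, and C6 is the carbon of one of them. C6-N4 forms, O2-C3 forms, C6-O2 breaks and N4-C3 breaks. The reacting atoms make a ring of four atoms at the transition state, with C3, N4, C6 and O2 as its members.

The forecaster reasoned that no catalyst would stabilise charges along the way. It thought that the cyclic array of four heavy atoms would add to the cost, and it expected both to weigh on the barrier. The forecaster pictured N4 attacking C6 as a nucleophile and displacing O2, which would build positive charge on N4 and negative charge on O2. It reasoned that the negative charge should enable O2 to add to C3, and it reasoned that the positive charge should weaken N4-C3. The forecaster concluded that C6-N4 should change before N4-C3. It expected one saddle point with two discernible stages along the path. The forecaster judged that the exchange would be close to thermoneutral, and it reasoned that neither reactant nor product bonding would dominate, so the transition state should be central.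

In the calculation, the level is B3LYP-D3(BJ)/def2-SVP in the gas phase and the energies are given in electronic energy, unless something else is named; a barrier is counted from the complex of the two partners. Throughout, the bond orders are of Wiberg's kind, in the IAO basis and the charges are IAO charges.

The atoms to look at on the climb are C6, N4 and O2. At 25% of the stretch of the path in which the bonds change the electronic energy at B3LYP-D3(BJ)/def2-SVP in the gas phase is 88.7 kcal/mol above the complex of the two partners, with C6-N4 at 2.07 Å (bond order 0.38), O2-C3 at 2.16 Å (0.17), C6-O2 at 2.00 Å (0.49), N4-C3 at 1.46 Å (0.94).

Where does the transition state lie? The transition state lies at 27% of the stretch of the path in which the bonds change. As to its location on the path, the blind forecast that the transition state would be central does not hold: judged by how far the bond changes have come at the transition state, 33% on average (under 40% early, over 60% late), the transition state is early; the per cent of the stretch says where it lies on the way, which is another measure.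

The height of the climb comes next. The calculation yields a barrier in electronic energy above the complex of the two partners at ωB97M-V/def2-TZVP//B3LYP-D3(BJ)/def2-SVP in the gas phase that comes to 91.5 kcal/mol. Beside it stands a barrier in electronic energy above the complex of the two partners at B3LYP-D3(BJ)/def2-SVP in the gas phase that comes to 89.2 kcal/mol. The blind forecast of 45.0 kcal/mol for the barrier in electronic energy above the complex of the two partners at B3LYP-D3(BJ)/def2-SVP in the gas phase lies 44.2 kcal/mol under the calculated value.

Do the four bonds change together or one after the other? Along the path N4-C3 lags behind C6-O2, and along the path C6-N4 changes before O2-C3. C6-O2 is half changed at 25% of the stretch of the path in which the bonds change, and N4-C3 is half changed at 66% of that stretch. On the sequence of the changes, the blind forecast that C6-N4 would change before N4-C3 along the path holds: along the path N4-C3 lags behind C6-N4. The forecast that the path would run in two stages does not hold: the path runs in one stage.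

The bonds to look at next are O2-C3 and N4-C3, both on C3. At 75% of the stretch of the path in which the bonds change the electronic energy at B3LYP-D3(BJ)/def2-SVP in the gas phase is 29.3 kcal/mol above the complex of the two partners, with C6-N4 at 1.46 Å (bond order 0.98), O2-C3 at 1.54 Å (0.82), C6-O2 at 2.49 Å (0.01), N4-C3 at 1.82 Å (0.42).

The point at 75% of that stretch is not the path's end: its energy stands 38.6 kcal/mol above the minimum at the product end of the path. The step has a -9.3 kcal/mol reaction energy in electronic energy between the minima at the two ends of the path at B3LYP-D3(BJ)/def2-SVP in the gas phase. At this level and between these minima, the exchange runs further downhill than the nearly thermoneutral step that the forecaster expected.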